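`C[N+:1](C)([O-:7])[CH2:4]/[CH:3]=[CH:8]/C(F)(F)F`

Two bonds are at stake, C8-O7 and C4-N1, in the step `C[N+:1](C)([O-:7])[CH2:4]/[CH:3]=[CH:8]/C(F)(F)F>>C[N:1](C)[O:7][C@@H:8](C(F)(F)F)[CH:3]=[CH2:4]`. The step drawn here, read from left to right, is a [2,3]-Meisenheimer rearrangement of an allylic amine oxide. On the left stands `C[N+:1](C)([O-:7])[CH2:4]/[CH:3]=[CH:8]/C(F)(F)F`, an amine oxide: N1 bears a formal positive charge, two methyl groups and the methylene carbon C4, while O7, bonded to N1 alone, bears a formal negative charge. The chain runs from C4 through C3 to C8, with a double bond drawn between C3 and C8; C4 and the trifluoromethyl group on C8 stand trans across it. On the right stands `[CH2:4]=[CH:3][C@@H:8]([O:7][N:1](C)C)C(F)(F)F`, an uncharged hydroxylamine ether and an isomer of the reactant. C8-O7 forms, joining the oxygen to the carbon that carries the trifluoromethyl group. C4-N1 breaks, which leaves O7 as the link between N1 and C8. C3-C4 rises to a double bond and C8-C3 drops to a single bond, giving a vinyl group with C4 as its terminal methylene carbon. The formal charges on N1 and O7 are absent from the product. C8, an alkene carbon in the reactant, is a stereocentre in the product, drawn with one defined configuration. Throughout this class one molecule becomes another; for both reaction energies the reactant side's energy is taken off the product side's: a difference between the reactant and the product, each at its lowest located minimum; geometries, harmonic frequencies and energies are all computed at B3LYP-D3(BJ)/def2-SVP in the gas phase; free energies are for ideal gases at 298.15 K, each species at 1 atm; the entropy term of a correction is minus that temperature times the change of entropy, so a loss of entropy gives it a plus sign. The electronic reaction energy of this step, -16.6 kcal/mol, becomes -17.4 kcal/mol in free energy: the correction amounts to -0.8 kcal/mol. -0.3 kcal/mol is the entropy term by itself: with the count of molecules unchanged, translation carries over and rotation nearly so; the rest of the correction, -0.5 kcal/mol, is zero-point energy and thermal enthalpy. Taking every class together, over 17,607 computed steps in which one molecule becomes another, none larger than 26 non-hydrogen atoms, the correction has a median of +0.1 kcal/mol, and four in five lie between -1.6 kcal/mol and +3.1 kcal/mol; without a class to go by, the rule by the count of molecules gives the estimate: the electronic reaction energy itself, with a margin of 3.0 kcal/mol. The 91 steps counted for this class have their median correction at -1.8 kcal/mol, and four in five of the corrections lie between -2.5 kcal/mol and -1.0 kcal/mol; this step's own correction lies over that range. With the class known, take 1.8 kcal/mol off a further step's electronic reaction energy to get the one in free energy, with a margin of 0.8 kcal/mol (how far that range reaches from its median: at least four in five of the counted steps stay within that margin); what the margin covers is the correction's spread, not the error of a reaction energy. Worked on this step, the rule by the count of molecules keeps -16.6 kcal/mol; the calculation has -17.4 kcal/mol; the two lie 0.8 kcal/mol apart, inside the count's margin of 3.0 kcal/mol. The class's rule, worked likewise: -16.6 kcal/mol less 1.8 kcal/mol gives -18.4 kcal/mol, and that lies 1.0 kcal/mol from the computed -17.4 kcal/mol, outside the class's margin of 0.8 kcal/mol; the nearer estimate is the one by the count of molecules.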